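In `C[C:9]1=[C:5](c2cccc(C(F)(F)F)c2)[CH2:8]O[CH2:3]1>>C[c:9]1[c:5](-c2cccc(C(F)(F)F)c2)[cH:8]o[cH:3]1.[H][H]`, the reacting ring carbons C3 and C8 are both bonded to the ring oxygen, and each carries one of the hydrogens at issue: H3 on C3 and H8 on C8. C8 is bonded to C5, which bears the aryl ring with its trifluoromethyl group. C3 is bonded to C9, which bears the methyl group, and C5 and C9 are joined by the double bond of the ring as drawn.

As drawn, from left to right, this step is a loss of dihydrogen from a five-membered ring (a 1,4-elimination across the ring).

As drawn, H8-C8 and C3-H3 break and H8-H3 forms, while C8-C5 and C9-C3 gain double-bond character and the C5-C9 double bond drops in order.

The forecaster reasoned that C3-H3 and H8-C8 could loosen usefully only while H8-H3 took up the electrons, so it concluded that no intermediate would be possible. The path should then run through a single transition state in one stage. The forecaster thought that the separation of H3 and H8 on their two ring carbons would make the step costly. It reasoned that the aryl group on C5 and the methyl group on C9 would lower the cost slightly. On timing, the forecaster reasoned that the bonds to carbon would have to stretch before H3 and H8 came close enough to bond. It expected H8-C8 to change before H8-H3, because conjugation developing at the neighbouring C5 would make H8-C8 the more willing to loosen. The forecaster concluded that the transition state should stand centrally along the path, because the reaction would be close to thermoneutral and the bonds would be partly made and partly broken there.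

Turning to the calculation, unless something else is named, an energy here is an electronic energy at B3LYP-D3(BJ)/def2-SVP in the gas phase, and a barrier is counted from the minimum at the reactant end of the path. By bond order is meant the Wiberg bond order in the IAO basis, by charge the IAO charge. The blind forecast that the path would run in one stage holds: the path runs in one stage.

The atoms to look at are H8 and H3, on their carbons C8 and C3. 1% into the stretch of the path in which the bonds change, the electronic energy at B3LYP-D3(BJ)/def2-SVP in the gas phase stands at 21.9 kcal/mol above the minimum at the reactant end of the path; H8-H3 is 1.67 Å long (bond order 0.04), H8-C8 is 1.16 Å long (0.87), C3-H3 is 1.17 Å long (0.86).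

Where does the transition state lie? The transition state lies at 37% of the stretch of the path in which the bonds change. The climb comes out as a barrier in electronic energy above the minimum at the reactant end of the path at B3LYP-D3(BJ)/def2-SVP in the gas phase that comes to 51.1 kcal/mol. Beside it stands a barrier in electronic energy above the minimum at the reactant end of the path at ωB97M-V/def2-TZVP//B3LYP-D3(BJ)/def2-SVP in the gas phase that comes to 54.1 kcal/mol. On the height, the blind forecast of 52.0 kcal/mol for the barrier in electronic energy above the minimum at the reactant end of the path at B3LYP-D3(BJ)/def2-SVP in the gas phase lies 0.9 kcal/mol over the calculated value and counts as a hit. The blind forecast that the transition state would be central holds: judged by how far the bond changes have come, the transition state is central.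

How do C3-H3 and H8-C8 change relative to each other along the path? Along the path C3-H3 and H8-C8 change together. For the sequence of H8-C8 and H8-H3, the blind forecast that H8-C8 would change before H8-H3 along the path has the numbers leaning in its favour: the bond orders put H8-C8 slightly ahead, though the lead is not large enough on every measure for a firm call.

Beyond the saddle point the bond to look at is H8-H3. 49% into the stretch of the path in which the bonds change, the electronic energy at B3LYP-D3(BJ)/def2-SVP in the gas phase stands at 48.0 kcal/mol above the minimum at the reactant end of the path; H8-H3 is 0.91 Å long (bond order 0.63), H8-C8 is 1.64 Å long (0.28), C3-H3 is 1.65 Å long (0.27).

At 49% of that stretch the path is not yet at its end: the energy there lies 34.9 kcal/mol above the minimum at the product end of the path. The step has a 13.1 kcal/mol reaction energy in electronic energy between the minima at the two ends of the path at B3LYP-D3(BJ)/def2-SVP in the gas phase. In electronic energy at this level, the step is more uphill than the forecaster's guess of close to thermoneutral.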